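To which carbon of the triple bond in `[CH:9]#[C:2]C(C)(C)C(=O)N(C)C` does the sulfur of `C[S:4][OH:6]` go, and what barrier belongs to each choice?

Both paths start from these two molecules, and both are one reaction step with the same plan. In the sulfur partner, S4 carries a methyl group and O6, and O6 carries H6. In the step, O6-H6 breaks, H6 passes to one end of the triple bond, and S4 joins the other end. O6 stays on S4, and the product is a vinyl sulfoxide on either path. Each path makes two new bonds and breaks one, and each product has a double bond between C2 and C9 where the alkyne has a triple bond, and a double bond between S4 and O6 where the sulfur partner has a single bond.

The two ends of that triple bond are different as drawn. C9 is the terminal carbon and bears a hydrogen of its own. C2 bears no hydrogen and is joined to a quaternary carbon with two methyl groups and the dimethylamide group.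

The fork lies in which end takes which atom. The sulfur at less substituted carbon path is drawn as `CN(C)C(=O)C(C)(C)[C:2]#[CH:9].C[S:4][OH:6]>>CN(C)C(=O)C(C)(C)/[CH:2]=[CH:9]/[S@:4](C)=[O:6]`: C9-S4 forms and C2-H6 forms, giving `CN(C)C(=O)C(C)(C)/[CH:2]=[CH:9]/[S@:4](C)=[O:6]`, where C2 and C9 each carry one hydrogen. The sulfur at more substituted carbon path is drawn as `CN(C)C(=O)C(C)(C)[C:2]#[CH:9].C[S:4][OH:6]>>CN(C)C(=O)C(C)(C)[C:2](=[CH2:9])[S@@:4](C)=[O:6]`: C2-S4 forms and C9-H6 forms, giving `[CH2:9]=[C:2]([S@@:4](C)=[O:6])C(C)(C)C(=O)N(C)C`, where C9 carries two hydrogens and C2 carries the sulfur.

This leaves three questions. How far have the new bonds come at each transition state? What barrier does each path have? Do the two products differ in energy?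

Progress is read from bond orders: the bond orders are of Wiberg's kind, in the IAO basis, at B3LYP-D3(BJ)/def2-SVP. Take the sulfur at less substituted carbon path: in the calculation, C2-H6 has covered 37% of the way to its product bond order at the transition state of the sulfur at less substituted carbon path, and C9-S4 has covered 47% of the way to its product bond order. Now the sulfur at more substituted carbon path, where the two ends have changed roles: C9-H6 has covered 37% of the way to its product bond order at the transition state of the sulfur at more substituted carbon path, and C2-S4 has covered 46% of the way to its product bond order.

Next come the energies, and unless something else is named, an energy here is an electronic energy at ωB97M-V/def2-TZVP on geometries from B3LYP-D3(BJ)/def2-SVP in the gas phase and a barrier is counted from the separated molecules. With both paths on that footing, going from the sulfur at less substituted carbon path to the sulfur at more substituted carbon path lowers the barrier in electronic energy above the separated molecules at ωB97M-V/def2-TZVP//B3LYP-D3(BJ)/def2-SVP in the gas phase by 3.8 kcal/mol, from 14.1 kcal/mol to 10.3 kcal/mol. The sulfur at more substituted carbon path is favoured over the sulfur at less substituted carbon path, of the paths computed.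

What sets the two transition states apart? The two paths are about the same in the mean share of their change in bond order that the three forming and breaking bonds have made, the share of its change in bond order that O6-H6 has made and the synchronicity, all at the transition state. How does the moving hydrogen stand between the bond it leaves and the bond it enters? At the transition state of the sulfur at less substituted carbon path, O6-H6 and C2-H6 are about equally far along, and at the transition state of the sulfur at more substituted carbon path, O6-H6 and C9-H6 are about equally far along. Where on the way from reactants to products do the saddle points lie? The transition state is central in both paths.

Do the products differ in energy? The reaction energy in electronic energy between the separate, relaxed molecules of the two sides at ωB97M-V/def2-TZVP//B3LYP-D3(BJ)/def2-SVP in the gas phase on the sulfur at less substituted carbon path, -30.3 kcal/mol, and that on the sulfur at more substituted carbon path, -30.1 kcal/mol, are about the same.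

And how do the two barriers compare at the level of the geometries? The barrier in electronic energy above the separated molecules at B3LYP-D3(BJ)/def2-SVP in the gas phase on the sulfur at less substituted carbon path, 7.8 kcal/mol, is higher than that on the sulfur at more substituted carbon path, 3.9 kcal/mol.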